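The forecaster thought first of the five-membered ring in the two structures. The step as drawn is `CC[C:9]1=[CH:1][CH:4]=[CH:7][C@:6]1(C)[C:8](=O)OC>>CC[C@@:9]1([C:8](=O)OC)[CH:1]=[CH:4][CH:7]=[C:6]1C`. A careful reader goes through the drawing atom by atom. In the reactant the ring runs from C9 through C1, C4, C7 and C6 back to C9. C6 is the saturated ring carbon: it carries a methyl group and the ester group, whose carbon is C8. C9 carries an ethyl group and is double-bonded to C1, and C4 is double-bonded to C7. In the product C9 is the saturated ring carbon, with the ethyl group and the ester group on it, while C6 keeps its methyl group. C8-C6 breaks and C8-C9 forms. C9-C1 drops to a single bond, and so does C4-C7. C1-C4 rises to a double bond, and so does C6-C7. Neither side carries a formal charge, and both sides hold two ring double bonds.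

As drawn, from left to right, this step is a [1,5]-sigmatropic shift of an acyl group around a cyclopentadiene ring.

What has to be known about this step? How high is the saddle point, how long are the two bonds at C8 there, and where on the path does it stand? The forecaster reasoned that the step would be a single concerted move. It pictured C8 bridging C6 and C9 at the transition state. The forecaster argued that a carbonyl carbon would migrate more easily than a plain alkyl carbon. It reasoned that the pi bond from C8 to oxygen could interact with the ring pi system at the bridging geometry. The forecaster expected a barrier beneath what a methyl or ethyl shift would cost. It judged that both ends carried a quaternary ring carbon with one alkyl group and the ester group. The forecaster concluded that the two ends would lie close in energy. It expected the transition state to be central. It also expected the forming bond C8-C9 to be slightly longer there than the breaking bond C8-C6.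

Before any height can mean anything, one thing must be established: is there a true saddle point between these two ends? The optimised structure between them has a single imaginary frequency of 586i cm-1. Along the path the bonds change in one stage.

How high does that point stand? Barriers are counted from the minimum at the reactant end of the path; unless something else is named they are given in electronic energy, in the gas phase, at ωB97X-D/def2-SVP//B3LYP-D3(BJ)/def2-SVP. With the saddle point and the minima on both sides kept as optimised at B3LYP-D3(BJ)/def2-SVP, the barrier in electronic energy above the minimum at the reactant end of the path in the gas phase comes to 28.5 kcal/mol at B3LYP-D3(BJ)/def2-SVP, 29.3 kcal/mol at M06-2X/6-311+G(d,p), 29.0 kcal/mol at M06-2X/6-31G(d), 30.7 kcal/mol at ωB97M-V/def2-TZVP and 29.9 kcal/mol at ωB97X-D/def2-SVP. The blind forecast of 23.0 kcal/mol for the barrier in electronic energy above the minimum at the reactant end of the path at ωB97X-D/def2-SVP//B3LYP-D3(BJ)/def2-SVP in the gas phase came out 6.9 kcal/mol too low.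

A height leaves open how the two ends compare with each other. For that question the calculation has a reaction energy of -1.8 kcal/mol in electronic energy between the minima at the two ends of the path at ωB97X-D/def2-SVP//B3LYP-D3(BJ)/def2-SVP in the gas phase.

The next question concerns the surroundings: does a continuum medium move the barrier? Going from the gas phase to the SMD (solvation model based on density) continuum model of acetonitrile at B3LYP-D3(BJ)/def2-SVP, in electronic energy, moves the barrier, counted from the reactant at its lowest located minimum, by 0.1 kcal/mol, which counts as about the same. Going from the gas phase to the SMD (solvation model based on density) continuum model of toluene at B3LYP-D3(BJ)/def2-SVP, in electronic energy, moves the barrier, counted from the reactant at its lowest located minimum, by 0.0 kcal/mol, which counts as about the same.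

Now the geometry, beginning with the bond that must break. The path opens with a C8-C6 distance of 1.53 Å at the reactant end of the path and reaches a C8-C6 distance of 1.92 Å at the transition state. The forecast of 2.05 Å for C8-C6 came out 0.13 Å too long, which counts as a hit.

And the bond that must form? The saddle point holds a C8-C9 distance of 1.92 Å, and the path closes with a C8-C9 distance of 1.53 Å at the product end of the path. The blind forecast of 2.12 Å for C8-C9 at the transition state came out 0.20 Å too long. Set side by side, C8-C9 at the transition state, 1.92 Å, and C8-C6, 1.92 Å, are about the same.

A distance tells how far apart two atoms stand, so the sceptic still has to ask how much bonding each pair has at that distance. By bond order is meant the Wiberg bond order in the IAO basis, by charge the IAO charge, at B3LYP-D3(BJ)/def2-SVP. The saddle point shows a C8-C9 bond order of 0.42 at the transition state and a C8-C6 bond order of 0.42.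

What of the ring, where four bonds on the drawing trade places between single and double? Around it the saddle point shows a C6-C7 bond order of 1.32 and a C1-C4 bond order of 1.44. Beside them stand a C9-C1 bond order of 1.33 and a C4-C7 bond order of 1.44.

Does charge travel with the moving carbon? The three carbons concerned can be checked one at a time, each at both points. The moving atom shows C8 with a charge of 0.51 e at the reactant end of the path and C8 with a charge of 0.50 e at the transition state. The carbon it departs from shows C6 with a charge of -0.02 e at the reactant end of the path and C6 with a charge of 0.01 e at the transition state. The carbon it arrives at shows C9 with a charge of 0.01 e at the reactant end of the path and C9 with a charge of 0.01 e at the transition state.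

One question remains: where on the path does the saddle point stand? That needs the progress of each bond and the make-up of the motion across the top. C8-C9 has made 44% of its change in bond order, and C8-C6 has made 55% of its change in bond order. C8-C9 makes up 48% of the stretching of the two forming and breaking bonds in the imaginary mode, and C8-C6 makes up 52% of the stretching of the two forming and breaking bonds in the imaginary mode. On average the two forming and breaking bonds stand at 50% of their change in bond order at the transition state. The blind forecast that the transition state would be central holds: the saddle point is central.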